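Of the four bonds to hydrogen that change in this step, how far has each come at the transition state? The reaction as drawn is `C[C:1]1=[CH:8][CH2:9][CH2:3][CH:4]=[C:11]1c1ccoc1.[CH:2]#[CH:10]>>C[c:1]1[cH:8][cH:9][cH:3][cH:4][c:11]1-c1ccoc1.[CH2:2]=[CH2:10]`. The step drawn here, read from left to right, is a transfer of two hydrogens from a cyclohexadiene to an alkyne, drawn as one step. Partner A is `C[C:1]1=[CH:8][CH2:9][CH2:3][CH:4]=[C:11]1c1ccoc1`, which bears C1, C3, C4, H9, C8, C9, C11 and H3, and partner B is `[CH:2]#[CH:10]`, which bears C2 and C10.

The six-membered ring of partner A holds C1, C8, C9, C3, C4 and C11. C9 and C3 are neighbours, with H9 on C9 and H3 on C3. C1 bears the methyl group, C11 bears the five-membered oxygen ring, and the ring's double bonds are C1-C8 and C4-C11. The drawing has H9-C9 and C3-H3 break while H9-C2 and H3-C10 form, so each carbon of partner B receives one hydrogen. C2-C10 is a triple bond in partner B and a double bond in the product.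

Does the path pass through an intermediate? The path has a single stage. The optimised structure has H9-C2 at 1.52 Å and H3-C10 at 1.51 Å and H9-C9 at 1.25 Å and C3-H3 at 1.26 Å at the transition state. The bonds that break start from H9-C9 measuring 1.11 Å at the reactant end of the path and C3-H3 measuring 1.10 Å. The bonds that form end with H9-C2 measuring 1.09 Å at the product end of the path and H3-C10 measuring 1.09 Å.

How far along is each bond by its bonding? By bond order is meant the Wiberg bond order in the IAO basis, by charge the IAO charge, at B3LYP-D3(BJ)/def2-SVP. H9-C2 has made 33% of its change in bond order at the transition state, and H3-C10 has made 33% of its change in bond order. H9-C9 has made 34% of its change in bond order, and C3-H3 has made 36% of its change in bond order. At the transition state, H9-C2, H3-C10, H9-C9 and C3-H3 are about equally far along. Along the path C3-H3 and H9-C9 change together, and along the path H3-C10 and H9-C2 change together. Where between reactant and product does this point lie? On average the four forming and breaking bonds stand at 34% of their change in bond order at the transition state, and the transition state is early.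

Which partner gives electrons? Partner A has given up 0.12 e of charge at the transition state, and partner B has taken up 0.12 e of charge at the transition state.

The energies come next. Here the level is PBE0-D3(BJ)/def2-TZVP//B3LYP-D3(BJ)/def2-SVP in the gas phase, energies are told in electronic energy and a barrier is measured from the complex of the two partners, save where something else is named. What does it cost to bend each partner into shape? The electronic distortion energy of partner B at B3LYP-D3(BJ)/def2-SVP in the gas phase, 13.8 kcal/mol, is smaller than that of partner A, 23.9 kcal/mol. The 23.9 kcal/mol of electronic energy to distort partner A, the 13.8 kcal/mol of electronic energy to distort partner B and the electronic interaction energy of -14.3 kcal/mol between them add up to the barrier of 23.4 kcal/mol in electronic energy above the separated molecules at B3LYP-D3(BJ)/def2-SVP in the gas phase. How high is the barrier from the starting point used here? In the calculation the climb comes out as a 27.1 kcal/mol barrier in electronic energy above the complex of the two partners at PBE0-D3(BJ)/def2-TZVP//B3LYP-D3(BJ)/def2-SVP in the gas phase. Where does the step end? The calculation closes it with a reaction energy that comes to -54.1 kcal/mol in electronic energy between the minima at the two ends of the path at PBE0-D3(BJ)/def2-TZVP//B3LYP-D3(BJ)/def2-SVP in the gas phase. With the geometries unchanged, a better level, ωB97M-V/def2-TZVP, gives this step a barrier of 37.7 kcal/mol above the complex of the two partners and a reaction energy of -50.0 kcal/mol.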